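`O=C[C@@]1(CO)[NH:6][CH2:8]1`

Two bonds carry the whole of this step: C8-H8 breaks and N6-H8 forms. In the reactant `O=C[C@@]1(CO)[NH:6][CH2:8]1`, N6 and C8 are directly bonded neighbours in a three-membered ring whose remaining member is the quaternary carbon that bears the formyl group and the hydroxymethyl group. H8 leaves the methylene carbon C8 and arrives on the adjacent N6. The product `O=C[C@@]1(CO)[NH2+:6][CH-:8]1` keeps the ring and both side groups as drawn; N6 now holds two hydrogens and a formal positive charge, and C8 is left with one hydrogen and a formal negative charge. At the saddle point the reacting atoms N6, H8 and C8 form a ring of three atoms.

The saddle point and the minima on both sides of it were optimised at B3LYP-D3(BJ)/def2-SVP in the gas phase. The two other levels considered for this case are single points on those geometries. What remains open is a matter of numbers. How high is the barrier at each level? How much energy separates the two ends of the path? By how much does the barrier move when the level is changed?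

A convention comes before any energy: barriers are counted from the minimum at the reactant end of the path; unless something else is named they are given in electronic energy, in the gas phase, at B3LYP-D3(BJ)/def2-SVP.

For the climb to the saddle point, the calculations give the following account: on the geometries optimised at B3LYP-D3(BJ)/def2-SVP, the saddle point's and those of the minima on both sides, the barrier in electronic energy above the minimum at the reactant end of the path in the gas phase comes to 65.0 kcal/mol at M06-2X/def2-TZVP, 63.1 kcal/mol at ωB97M-V/def2-TZVP and 64.0 kcal/mol at B3LYP-D3(BJ)/def2-SVP.

The energy between the two minima is a separate matter. At the level of the geometries the calculation gives a reaction energy of 38.8 kcal/mol in electronic energy between the minima at the two ends of the path at B3LYP-D3(BJ)/def2-SVP in the gas phase. The first single-point level gives a reaction energy of 40.3 kcal/mol in electronic energy between the minima at the two ends of the path at M06-2X/def2-TZVP//B3LYP-D3(BJ)/def2-SVP in the gas phase. The second single-point level gives a reaction energy of 39.4 kcal/mol in electronic energy between the minima at the two ends of the path at ωB97M-V/def2-TZVP//B3LYP-D3(BJ)/def2-SVP in the gas phase.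

There remain the shifts of the barrier against the level of the geometries, taken in the same order. According to the calculation, going from B3LYP-D3(BJ)/def2-SVP to M06-2X/def2-TZVP//B3LYP-D3(BJ)/def2-SVP, in electronic energy in the gas phase, moves the barrier, counted from the minimum at the reactant end of the path, by 1.0 kcal/mol, which counts as about the same. For the other functional, going from B3LYP-D3(BJ)/def2-SVP to ωB97M-V/def2-TZVP//B3LYP-D3(BJ)/def2-SVP, in electronic energy in the gas phase, moves the barrier, counted from the minimum at the reactant end of the path, by 0.9 kcal/mol, which counts as about the same.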